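`N#C[C@H:9]1[C:3](=O)[CH:5]=[C:4]1c1ccccn1`

One bond has to be broken and none has to be made: C3-C9 breaks. The rest of the change is a shift of double bonds, in which C3-C5 rises to a double bond, C4-C9 rises to a double bond and C5-C4 drops to a single bond. The whole reaction, with its atoms labelled, is `N#C[C@H:9]1[C:3](=O)[CH:5]=[C:4]1c1ccccn1>>N#C/[CH:9]=[C:4](\c1ccccn1)[CH:5]=[C:3]=O`.

The starting material, `N#C[C@H]1C(=O)C=C1c1ccccn1`, is a four-membered carbon ring that holds a ketone and one double bond. With labels it reads `N#C[C@H:9]1[C:3](=O)[CH:5]=[C:4]1c1ccccn1`. Going round the ring, C3 is the carbonyl carbon and carries the oxygen. C5 carries one hydrogen. C4 carries no hydrogen and bears the pyridyl group, attached through the pyridine carbon next to the ring nitrogen. C9 carries one hydrogen and the cyano group, and it is the one stereocentre of the molecule. The two substituents therefore stand on neighbouring ring carbons, and the carbon with the cyano group is also the neighbour of the carbonyl carbon.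

The product, `N#C/C=C(/C=C=O)c1ccccn1`, is an open chain, with the pyridine as its one remaining ring. With labels it reads `N#C/[CH:9]=[C:4](\c1ccccn1)[CH:5]=[C:3]=O`. Read along the chain, the atoms run C9, C4, C5, C3 and then the oxygen. The cyano group stays on C9, which keeps its hydrogen and now stands at one end of the chain. The pyridyl group stays on C4, in the interior of the chain. C5 keeps its hydrogen. The oxygen stays on C3, and that end of the chain is now a ketene. The stereocentre at C9 is gone.

45 reactions that we have computed ourselves make up a card of this reaction's class: each, as drawn, an electrocyclic ring opening of a cyclobutenone to a vinylketene, each with a path that joins its two ends; all of them lie outside the larger kinds of reactant in this class, and have an aryl or hetaryl group as their varied group. The level is ωB97M-V/def2-TZVP//B3LYP-D3(BJ)/def2-SVP in the gas phase, the energies are electronic, and a barrier counts from the minimum at the reactant end of the path. The card's barriers have a median of 26.0 kcal/mol; eight of ten lie between 21.7 kcal/mol and 32.7 kcal/mol. With each member left out in turn, the median of the others misses its barrier by 3.2 kcal/mol on the mean and comes within two kcal/mol for 42% of them. The card's estimate for this reaction, made without it, comes to 26.0 kcal/mol. Computed for this reaction itself, the barrier is 21.2 kcal/mol. Among the card's barriers this one lies under the lower end of the span that holds eight of ten. The estimate came out 4.8 kcal/mol too high, a miss larger than the card's mean error of 3.2 kcal/mol. At the saddle point, for C3-C9 the card's middle eight tenths run from 2.09 Å to 2.17 Å, the card's estimate is 2.13 Å, the calculated length 2.13 Å. By how far its bonds have changed, this is a central transition state.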